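`Fc1ccc([C@@H:5]2[CH2:6][CH:9]=[N:2]2)cc1>>Fc1ccc(/[CH:5]=[N:2]/[CH:9]=[CH2:6])cc1`

`CC(C)O[C@@H:5]1[CH2:6][CH:9]=[N:2]1>>CC(C)O/[CH:5]=[N:2]/[CH:9]=[CH2:6]`

Each of the two reactions drawn here, read from left to right, is a four-electron ring opening of a 1-azetine.

One group differs between the two drawings, the one on C5: the 4-fluorophenyl member has a 4-fluorophenyl ring there, the isopropoxy member an isopropoxy group. Each reactant is a four-membered ring of three carbons and one nitrogen, with one carbon-nitrogen double bond in it. Round the ring the atoms run N2, C5, C6, C9; N2 is double-bonded to C9 and single-bonded to C5. C5 carries a hydrogen and the varied group, C6 is a methylene, and C9 carries one hydrogen. In both reactions C6-C5 breaks, and no bond forms between atoms that were apart. C6-C9 rises to a double bond, N2-C5 rises to a double bond, and C9-N2 drops to a single bond. The varied group sits directly on C5, an atom that loses its bond to C6. In the 4-fluorophenyl member a ring carbon is bonded to C5, and the fluorine stands on the ring carbon opposite it. In the isopropoxy member an oxygen is bonded to C5, and that oxygen carries a carbon with two methyl groups. Both products are open chains: a vinyl group, made of C6 and C9, stands on N2, and N2 is double-bonded to C5, which keeps its hydrogen and the varied group.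

Gaps of 1.0 kcal/mol or less are left uncalled; each structure is optimised at B3LYP-D3(BJ)/def2-SVP, and the harmonic frequencies are computed on it at the same level; the level and the medium stay the same throughout: B3LYP-D3(BJ)/def2-SVP, in the gas phase; the zero of both barriers is the reactant at its lowest located minimum; for the free energies every molecule counts as an ideal gas at 1 atm and 298.15 K. In electronic energy one finds a barrier of 25.5 kcal/mol for the 4-fluorophenyl member and of 20.6 kcal/mol for the isopropoxy member; the gap is 4.9 kcal/mol, and the lower barrier is the isopropoxy member's. In free energy the barrier is 24.5 kcal/mol for the 4-fluorophenyl member and 19.6 kcal/mol for the isopropoxy member; between the two lies a gap of 4.9 kcal/mol, the isopropoxy member being the lower. The 4-fluorophenyl member's barrier moves by -1.0 kcal/mol from electronic energy to free energy, the isopropoxy member's by -1.0 kcal/mol; the gap, the isopropoxy member's barrier less the 4-fluorophenyl member's, stays at -4.9 kcal/mol: unchanged to the tenth. Taking the counted pairs of the class together, 399 pairs of 336 reactions, the median size of a barrier's move is 1.6 kcal/mol, that of a gap's move 0.3 kcal/mol; 0.7 kcal/mol or less is the move of eight gaps in ten; the order that is called in electronic energy, in 266 pairs, stands in free energy in 251, is turned round in none and is too close to call in 15; the count takes in this pair too. Should a further pair of this class come up, what the gap is in electronic energy serves as the estimate in free energy, and eight of ten stay within 0.7 kcal/mol of that; a single barrier is another matter: its median move, 1.6 kcal/mol, is at least twice the gap's, 0.3 kcal/mol; these numbers are on the change of the kind of energy alone, not on how true the harmonic treatment is. This pair's own move of the gap, 0.0 kcal/mol, lies within the 0.7 kcal/mol that covers eight cases of ten; the order of the two holds, with the isopropoxy member the lower in electronic energy as in free energy.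

How often such an estimate holds was counted on some computed cases of the class; for further cases it may hold less often.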